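`Clc1ccc([C@@H:8]2[CH:3]=[CH:5][CH2:2][N:7]=[N:9]2)cc1`

What happens to the loss of dinitrogen from a ring when the methyl group on C8 gives way to a 4-chlorophenyl group? Both reactants contain a six-membered ring of four carbons and two nitrogens. The 4-chlorophenyl member is `Clc1ccc([C@@H:8]2[CH:3]=[CH:5][CH2:2][N:7]=[N:9]2)cc1`, and the methyl member is `C[C@H:8]1[CH:3]=[CH:5][CH2:2][N:7]=[N:9]1`. Reading round the ring from the substituted carbon gives C8, C3, C5, C2, N7 and N9, and N9 closes back onto C8. Double bonds join C3 to C5 and N7 to N9. In the step itself, two bonds break, C8-N9 and C2-N7. C8-C3 and C5-C2 rise to double bonds, N7-N9 rises to a triple bond, and C3-C5 drops to a single bond. The two nitrogens leave as dinitrogen, and the four carbons remain as a diene, `C=C/C=C\c1ccc(Cl)cc1` in one member and `C=C/C=C\C` in the other. The group that varies is thus attached directly to a reacting atom, the carbon at one of the two breaking bonds.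

How high is the barrier in each member? Unless something else is named, an energy here is an electronic energy at ωB97M-V/def2-TZVP on geometries from B3LYP-D3(BJ)/def2-SVP in the gas phase, and a barrier is counted from the reactant at its lowest located minimum. Going from the methyl member to the 4-chlorophenyl member lowers the barrier in electronic energy above the reactant at its lowest located minimum at ωB97M-V/def2-TZVP//B3LYP-D3(BJ)/def2-SVP in the gas phase by 2.6 kcal/mol, from 15.7 kcal/mol to 13.1 kcal/mol.

What do the two breaking bonds look like at each saddle point? The bond orders are of Wiberg's kind, in the IAO basis and the charges are IAO charges, at B3LYP-D3(BJ)/def2-SVP. The bond to ask about next is C8-N9, at the carbon that bears the group. C8-N9 at the transition state of the methyl member, 1.84 Å, is shorter than that bond at the transition state of the 4-chlorophenyl member, 1.96 Å. C2 lies across the ring from C8, and its bond to N7 is the second to inspect. C2-N7 at the transition state of the 4-chlorophenyl member, 1.71 Å, is shorter than that bond at the transition state of the methyl member, 1.87 Å. How evenly do the two bonds change within each member? C2-N7 and C8-N9 are about equally far along at the transition state of the methyl member, and the transition state of the methyl member is central. For the other member, C8-N9 at the transition state of the 4-chlorophenyl member, 1.96 Å, is longer than C2-N7, 1.71 Å, and the transition state of the 4-chlorophenyl member is early.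

Which charges sit on the atoms of the breaking bonds? The charge on C8 at the transition state of the 4-chlorophenyl member, -0.10 e, is more negative than that at the transition state of the methyl member, -0.06 e. At the nitrogens, the charge on N7 at the transition state of the 4-chlorophenyl member, -0.04 e, is more positive than that at the transition state of the methyl member, -0.07 e, while the charge on N9 at the transition state of the methyl member, -0.07 e, and that at the transition state of the 4-chlorophenyl member, -0.08 e, are about the same.

Both members end as a diene beside dinitrogen. The reaction energy in electronic energy between the separate, relaxed molecules of the two sides at ωB97M-V/def2-TZVP//B3LYP-D3(BJ)/def2-SVP in the gas phase for the methyl member, -37.3 kcal/mol, is higher than that for the 4-chlorophenyl member, -38.6 kcal/mol.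

Does the C8-N9 distance at the transition state go along with the barrier here?

In this pair the lower barrier in electronic energy above the reactant at its lowest located minimum at ωB97M-V/def2-TZVP//B3LYP-D3(BJ)/def2-SVP in the gas phase goes with the longer C8-N9 distance at the transition state.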